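The step as drawn: `[CH2:3]=[CH:7]COc1c(F)cc(O[C@H](C2CCNCC2)c2ccccc2)c[c:1]1>>c1[c:1]2[C@@H:7]([CH2:3])COc2c(cc1O[C@@H](c1ccccc1)C1CCNCC1)F`. C1 is a ring carbon with an open valence and no hydrogen. One neighbour of C1 is the ring carbon that holds the oxygen of the allyl group, and the fluorine sits on the next ring carbon beyond that one. The other neighbour of C1 is a ring carbon with a hydrogen, and the side chain with the phenyl ring and the nitrogen-containing ring stands one atom further on. C7 is the inner carbon of the double bond: it carries one hydrogen and is bonded to the methylene next to the oxygen. C3 is the outer carbon, a methylene end. Comparing the two drawings, C7-C1 forms and C3-C7 falls to a single bond. In the product, the open valence sits on C3.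

The reaction is a five-membered ring closure by an aryl radical on an allyl group.

How close do C7 and C1 come at the transition state? How much has the double bond stretched there? The optimised transition state has C7-C1 measuring 2.30 Å at the saddle. In the product, the same pair shows a C7-C1 length of 1.52 Å at the end of the path. For the double bond, the three structures give C3-C7 at 1.32 Å at the reactant end of the path, a C3-C7 distance of 1.34 Å at the saddle and a C3-C7 distance of 1.48 Å at the path's end.

Now the energies: the zero is the reactant-side minimum, in gas-phase free energy (298 K, 1 atm, low modes treated after Grimme). The source of energies and coordinates is a neural network potential, OrbMol v2. How high is the climb to ring closure? The computation shows a 2.7 kcal/mol barrier. And where does the step finish? The closure comes with a reaction energy of -33.4 kcal/mol, from one end of the path to the other. The path was traced from one starting conformer. The potential approximates ωB97M-V/def2-TZVPD.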